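The bonds to make in `O=[C:1]=[C:7](F)F.FC(F)(F)[C:2]#[C:8]Br>>O=[C:1]1[C:7](F)(F)[C:8](Br)=[C:2]1C(F)(F)F` are C7-C8 and C1-C2, and nothing drawn breaks. C7-C1 drops to a single bond. C2-C8 is a triple bond on the left and a double bond on the right. Reading the ends of the two molecules: C1 carries the oxygen and C7 the two fluorines, while C2 carries the trifluoromethyl group and C8 the bromine. C7 ends up joined to C8 and C1 to C2, so the carbons C1, C2, C8 and C7 make a four-membered ring as drawn, with the oxygen on C1.

The step drawn here, read from left to right, is a [2+2] cycloaddition of a ketene with an alkyne to a cyclobutenone.

Note on the structures: the saddle point and the minima on both sides were optimised at B3LYP-D3(BJ)/def2-SVP, and every other level in these notes is a single point on those structures.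

Open questions for later me. How high is the saddle point above the two molecules at the optimisation level? How far does the barrier differ from one level to the next? What does each level give for the reaction energy?

Convention for these notes: energies are given in electronic energy at B3LYP-D3(BJ)/def2-SVP in the gas phase and a barrier is counted from the separated molecules, unless something else is named.

Reaching the saddle point takes a barrier of 5.7 kcal/mol above the separated molecules, in electronic energy at B3LYP-D3(BJ)/def2-SVP in the gas phase. For the cyclobutenone `O=C1C(C(F)(F)F)=C(Br)C1(F)F` the calculation finds a reaction energy of -77.4 kcal/mol between the separate, relaxed molecules of the two sides, in electronic energy at B3LYP-D3(BJ)/def2-SVP in the gas phase.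

Now the single points, ordered by name: the two levels that keep the basis set of the optimisation, then the one with a different basis set, then the pair that share a third.

Opening the list, the saddle point comes out with a barrier of 11.3 kcal/mol above the separated molecules, in electronic energy at B3LYP/def2-SVP//B3LYP-D3(BJ)/def2-SVP in the gas phase. The two sides are then separated by a reaction energy of -71.9 kcal/mol between the separate, relaxed molecules of the two sides, in electronic energy at B3LYP/def2-SVP//B3LYP-D3(BJ)/def2-SVP in the gas phase. In electronic energy in the gas phase, the change from B3LYP-D3(BJ)/def2-SVP to B3LYP/def2-SVP//B3LYP-D3(BJ)/def2-SVP raises the barrier, counted from the separated molecules, by 5.6 kcal/mol.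

The next functional on that basis set brings a barrier of 4.9 kcal/mol above the separated molecules, in electronic energy at PBE0-D3(BJ)/def2-SVP//B3LYP-D3(BJ)/def2-SVP in the gas phase. Between the two sides it has a reaction energy of -86.3 kcal/mol between the separate, relaxed molecules of the two sides, in electronic energy at PBE0-D3(BJ)/def2-SVP//B3LYP-D3(BJ)/def2-SVP in the gas phase. In electronic energy in the gas phase, the change from B3LYP-D3(BJ)/def2-SVP to PBE0-D3(BJ)/def2-SVP//B3LYP-D3(BJ)/def2-SVP moves the barrier, counted from the separated molecules, by 0.8 kcal/mol: the two values count as about the same.

Now the level with a basis set of its own. Its entry for the saddle point is a barrier of 8.3 kcal/mol above the separated molecules, in electronic energy at M06-2X/6-31G(d)//B3LYP-D3(BJ)/def2-SVP in the gas phase. For the step as a whole it brings a reaction energy of -80.8 kcal/mol between the separate, relaxed molecules of the two sides, in electronic energy at M06-2X/6-31G(d)//B3LYP-D3(BJ)/def2-SVP in the gas phase. In electronic energy in the gas phase, the change from B3LYP-D3(BJ)/def2-SVP to M06-2X/6-31G(d)//B3LYP-D3(BJ)/def2-SVP raises the barrier, counted from the separated molecules, by 2.6 kcal/mol.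

On to the final pair, saddle point and then both sides each time. One of them has a barrier of 12.9 kcal/mol above the separated molecules, in electronic energy at ωB97X-D/def2-TZVP//B3LYP-D3(BJ)/def2-SVP in the gas phase. Its entry for the two sides is a reaction energy of -76.8 kcal/mol between the separate, relaxed molecules of the two sides, in electronic energy at ωB97X-D/def2-TZVP//B3LYP-D3(BJ)/def2-SVP in the gas phase. In electronic energy in the gas phase, the change from B3LYP-D3(BJ)/def2-SVP to ωB97X-D/def2-TZVP//B3LYP-D3(BJ)/def2-SVP raises the barrier, counted from the separated molecules, by 7.2 kcal/mol.

The other one closes the list with a barrier of 11.9 kcal/mol above the separated molecules, in electronic energy at ωB97M-V/def2-TZVP//B3LYP-D3(BJ)/def2-SVP in the gas phase. Its entry for the two sides is a reaction energy of -77.5 kcal/mol between the separate, relaxed molecules of the two sides, in electronic energy at ωB97M-V/def2-TZVP//B3LYP-D3(BJ)/def2-SVP in the gas phase. In electronic energy in the gas phase, the change from B3LYP-D3(BJ)/def2-SVP to ωB97M-V/def2-TZVP//B3LYP-D3(BJ)/def2-SVP raises the barrier, counted from the separated molecules, by 6.2 kcal/mol.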